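Exam question: which bonds change in this rearrangement of one molecule, and what barrier does the step carry in each of two kinds of calculation on one set of geometries? In `[H]/N=[C:9](\OC=O)[C:3]#[N:8]>>N=[C:9](OC=O)[N+:8]#[C-:3]`, three groups sit on C9: an imine nitrogen, joined to C9 by a double bond and bearing one hydrogen; a formyloxy group, joined through its ester oxygen; and the cyano group, joined through C3. Sorted by what happens to the bonds, this step stands with steps that start from one molecule, from two public data sets, recomputed alike, in which likewise a carbon-nitrogen bond forms and a carbon-carbon bond breaks. Membership goes by the changing bonds and by which of them share an atom, not by what else the molecule bears; the largest member has 10 non-hydrogen atoms. In the reactant, C3 bears C9 and its triple bond to N8, and nothing else. N8 is the terminal atom of the cyano group and carries no substituent. The formyloxy group has a formyl carbon with one hydrogen and a carbonyl oxygen, and it stands on C9 beside the reacting atoms. The carbon-carbon bond of the step is C9-C3, which breaks. The carbon-nitrogen bond of the step is C9-N8, a new bond that forms in the same step. At the saddle point, C9, C3 and N8 form a ring of three atoms. The product is an isocyanide: N8 now bears C9 and a formal positive charge, while C3 is terminal and carries a formal negative charge. Both barriers are electronic energies in the gas phase, counted from the minimum at the reactant end of the path, on geometries from B3LYP-D3(BJ)/def2-SVP. Between B3LYP-D3(BJ)/def2-SVP and ωB97M-V/def2-TZVP this step's barrier moves by -5.6 kcal/mol: from 56.8 kcal/mol to 51.2 kcal/mol. Among the 297 steps of its class computed alike the median move is -1.9 kcal/mol; between -5.2 kcal/mol and +5.7 kcal/mol lie eight of ten: this step lies under the lower end of that span. Here the allowance outweighs the class's median move, -1.9 kcal/mol; for a next step computed alike expect the barrier at ωB97M-V/def2-TZVP within 7.6 kcal/mol of its barrier at B3LYP-D3(BJ)/def2-SVP plus the class's median: the sum lay that near in eight of ten or more of the steps counted. Taken as it is, this step's barrier at B3LYP-D3(BJ)/def2-SVP misses the one at ωB97M-V/def2-TZVP by 5.6 kcal/mol; the class's median added gives a sum of 54.9 kcal/mol, 3.7 kcal/mol away: within the allowance; that allowance is the span's longer side from the median: a step can lie beyond the end nearer the median and within the allowance. This step is itself among the 297 steps counted.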